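Notes to self, on this step: `[F:9][C:8][F:7].FC(F)[C:1]#[C:3]c1ccccc1>>FC(F)[C:1]1=[C:3](c2ccccc2)[C@@:8]1([F:9])[F:7]`.

The forecaster judged C8 to be an electrophilic carbene carbon. It reasoned that lone pairs on the two fluorines would feed the empty orbital of C8 and make the carbene much less reactive than a bare methylene. As drawn, from left to right, this step is an addition of a singlet carbene to an alkyne (a cyclopropene forms). Partner A is `[F:9][C:8][F:7]`, which bears F7, C8 and F9, and partner B is `FC(F)[C:1]#[C:3]c1ccccc1`, which bears C1 and C3.

Reading the drawing: C1 carries the difluoromethyl group, C3 carries the phenyl ring, and the two are joined by the triple bond. Two bonds form, C8-C1 and C8-C3. The product as drawn holds a three-membered ring with a double bond in it, and both fluorines stay on the ring carbon that came from the carbene.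

Back to the forecaster's line of thought, since the two alkyne carbons differ. The forecaster reasoned that electron density would flow from the alkyne toward C8 and that positive charge would build on the alkyne carbons. It argued that the phenyl ring on C3 could delocalize that charge, while the difluoromethyl group on C1 should destabilize any charge there. The forecaster concluded that the new bond should develop first at C1, with C8 clearly closer to C1 than to C3 at the saddle point. The forecaster argued that an alkyne should be a poorer partner than an alkene and that its pi bond should be stiffer. Combined with the tame carbene, this should mean a real barrier above the complex of the two partners. The forecaster reasoned that the whole addition should be strongly downhill, so the transition state should be early.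

Now the calculation, energies to start with, under one convention: unless something else is named, an energy here is an electronic energy at ωB97M-V/def2-TZVP on geometries from B3LYP-D3(BJ)/def2-SVP in the gas phase, and a barrier is counted from the complex of the two partners. The climb comes out as a 13.3 kcal/mol barrier in electronic energy above the complex of the two partners at ωB97M-V/def2-TZVP//B3LYP-D3(BJ)/def2-SVP in the gas phase. The blind forecast of 16.0 kcal/mol for the barrier in electronic energy above the complex of the two partners at ωB97M-V/def2-TZVP//B3LYP-D3(BJ)/def2-SVP in the gas phase came out 2.7 kcal/mol too high. Between the two ends, the calculation arrives at a reaction energy in electronic energy between the minima at the two ends of the path at ωB97M-V/def2-TZVP//B3LYP-D3(BJ)/def2-SVP in the gas phase that comes to -49.5 kcal/mol. Along the path the bonds change in one stage.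

Next, the saddle point itself, which has a single imaginary frequency of 329i cm-1. In that motion, C8-C1 makes up 20% of the stretching of the two forming bonds in the imaginary mode, and C8-C3 makes up 80% of the stretching of the two forming bonds in the imaginary mode.

Distances, one ring bond at a time. The finished ring has C8-C1 measuring 1.45 Å at the product end of the path, and the optimised saddle point has C8-C1 measuring 2.51 Å at the transition state. The forecast of 2.10 Å for C8-C1 came out 0.41 Å too short. For the ring bond at the phenyl-bearing carbon, the finished ring has C8-C3 measuring 1.46 Å at the product end of the path, and the saddle point has C8-C3 measuring 2.02 Å at the transition state. The forecast of 2.50 Å for C8-C3 came out 0.48 Å too long.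

Worth writing down the frontier orbitals as well. Partner A has the HOMO of partner A at -8.2 eV at B3LYP-D3(BJ)/def2-SVP and the LUMO of partner A at -2.4 eV at B3LYP-D3(BJ)/def2-SVP, and partner B has the HOMO of partner B at -6.9 eV at B3LYP-D3(BJ)/def2-SVP and the LUMO of partner B at -1.5 eV at B3LYP-D3(BJ)/def2-SVP. Of the two pairings, the gap from the HOMO of partner B to the LUMO of partner A at B3LYP-D3(BJ)/def2-SVP, 4.5 eV, is smaller than the gap from the HOMO of partner A to the LUMO of partner B at B3LYP-D3(BJ)/def2-SVP, 6.7 eV.

A second convention, needed from here on: charges are IAO charges and bond orders are Wiberg bond orders in the IAO basis, at B3LYP-D3(BJ)/def2-SVP. Across the two partners, partner A has taken up 0.09 e of charge at the transition state, and partner B has given up 0.09 e of charge at the transition state.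

Last question: how far along is the saddle point? The new bonds show a bond order of 0.29 for C8-C1 at the transition state and a bond order of 0.37 for C8-C3. The old bonds of the two partners show a bond order of 2.36 for C1-C3, a bond order of 1.06 for F9-C8 and a bond order of 1.07 for C8-F7. C8-C1 has covered 28% of the way to its product bond order, and C8-C3 has covered 36% of the way to its product bond order. On average the two forming bonds stand at 32% of their change in bond order, and the calculation gives a synchronicity of 0.88 at the transition state. The blind forecast that the transition state would be early holds: the saddle point is early.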